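`CC(=O)OC[C@@:6]1([N+:5](C)(C)[O-:2])CC[CH2:4]1`

Let us start with what is drawn on the board. We have a four-membered carbon ring. C6 carries two substituents: an acetoxymethyl group and N5, which bears two methyl groups and O2. N5 has a formal positive charge and O2 a formal negative one. Next to C6 in the ring stands C4, a methylene carbon, and one of its hydrogens is H4.

The step as drawn is `CC(=O)OC[C@@:6]1([N+:5](C)(C)[O-:2])CC[CH2:4]1>>CC(=O)OC[C:6]1=[CH:4]CC1.C[N:5](C)[OH:2]`. Reading across it, H4-O2 forms, H4-C4 breaks and C6-N5 breaks. In the ring product, C4-C6 rises to a double bond. The step drawn here, read from left to right, is a Cope elimination.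

The saddle point and the minima on both sides are optimised at B3LYP-D3(BJ)/def2-SVP, and every other level on our board is a single point on those geometries. How high is the barrier at the geometry's own level? How far does that number differ from level to level? What follows is electronic energy at B3LYP-D3(BJ)/def2-SVP in the gas phase, with each barrier counted from the reactant at its lowest located minimum, wherever nothing else is named.

We take the shifts before the barriers, beginning with a swap of basis set alone. Set against B3LYP-D3(BJ)/def2-SVP, B3LYP-D3(BJ)/6-31G(d)//B3LYP-D3(BJ)/def2-SVP raises the barrier, counted from the reactant at its lowest located minimum, by 3.7 kcal/mol; both barriers are in electronic energy in the gas phase. Now functional and basis set change at once. Set against B3LYP-D3(BJ)/def2-SVP, PBE0-D3(BJ)/def2-TZVP//B3LYP-D3(BJ)/def2-SVP raises the barrier, counted from the reactant at its lowest located minimum, by 4.5 kcal/mol; both barriers are in electronic energy in the gas phase. The next two levels share a functional and differ in basis set. We begin with the smaller name on the board's list. Set against B3LYP-D3(BJ)/def2-SVP, ωB97X-D/def2-SVP//B3LYP-D3(BJ)/def2-SVP raises the barrier, counted from the reactant at its lowest located minimum, by 4.8 kcal/mol; both barriers are in electronic energy in the gas phase. We keep that functional and swap the basis set. Set against B3LYP-D3(BJ)/def2-SVP, ωB97X-D/def2-TZVP//B3LYP-D3(BJ)/def2-SVP raises the barrier, counted from the reactant at its lowest located minimum, by 7.9 kcal/mol; both barriers are in electronic energy in the gas phase. One level remains to write down. Set against B3LYP-D3(BJ)/def2-SVP, ωB97M-V/def2-TZVP//B3LYP-D3(BJ)/def2-SVP raises the barrier, counted from the reactant at its lowest located minimum, by 9.9 kcal/mol; both barriers are in electronic energy in the gas phase.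

Now the barriers themselves, in the same order, with the geometry's own level at the head. The calculation arrives at a barrier of 21.4 kcal/mol in electronic energy above the reactant at its lowest located minimum at B3LYP-D3(BJ)/def2-SVP in the gas phase. Beside it we write a barrier of 25.1 kcal/mol in electronic energy above the reactant at its lowest located minimum at B3LYP-D3(BJ)/6-31G(d)//B3LYP-D3(BJ)/def2-SVP in the gas phase. Then comes a barrier of 25.9 kcal/mol in electronic energy above the reactant at its lowest located minimum at PBE0-D3(BJ)/def2-TZVP//B3LYP-D3(BJ)/def2-SVP in the gas phase. The column continues with a barrier of 26.2 kcal/mol in electronic energy above the reactant at its lowest located minimum at ωB97X-D/def2-SVP//B3LYP-D3(BJ)/def2-SVP in the gas phase. Under that we write a barrier of 29.3 kcal/mol in electronic energy above the reactant at its lowest located minimum at ωB97X-D/def2-TZVP//B3LYP-D3(BJ)/def2-SVP in the gas phase. The column closes with a barrier of 31.3 kcal/mol in electronic energy above the reactant at its lowest located minimum at ωB97M-V/def2-TZVP//B3LYP-D3(BJ)/def2-SVP in the gas phase.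

Now the reaction energies, in the same order, for the two sides of the step as drawn. We start a new column with a 12.9 kcal/mol reaction energy in electronic energy between the separate, relaxed molecules of the two sides at B3LYP-D3(BJ)/def2-SVP in the gas phase. Beside it goes a 15.6 kcal/mol reaction energy in electronic energy between the separate, relaxed molecules of the two sides at B3LYP-D3(BJ)/6-31G(d)//B3LYP-D3(BJ)/def2-SVP in the gas phase. Then comes a 12.7 kcal/mol reaction energy in electronic energy between the separate, relaxed molecules of the two sides at PBE0-D3(BJ)/def2-TZVP//B3LYP-D3(BJ)/def2-SVP in the gas phase. The column continues with a 14.4 kcal/mol reaction energy in electronic energy between the separate, relaxed molecules of the two sides at ωB97X-D/def2-SVP//B3LYP-D3(BJ)/def2-SVP in the gas phase. Under that we write an 11.5 kcal/mol reaction energy in electronic energy between the separate, relaxed molecules of the two sides at ωB97X-D/def2-TZVP//B3LYP-D3(BJ)/def2-SVP in the gas phase. The column closes with a 12.3 kcal/mol reaction energy in electronic energy between the separate, relaxed molecules of the two sides at ωB97M-V/def2-TZVP//B3LYP-D3(BJ)/def2-SVP in the gas phase.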